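`CC[N:4]=[N+:7]=[N-:3].c1cc(C[C:5]#[CH:2])co1`

An ethyl group sits on N4, and a methylene group on C5 links that carbon to a furan ring, as the drawing shows: `CC[N:4]=[N+:7]=[N-:3].c1cc(C[C:5]#[CH:2])co1>>CC[n:4]1[n:7][n:3][c:5](Cc2ccoc2)[cH:2]1`. As drawn, from left to right, this step is a 1,3-dipolar cycloaddition of an azide to an alkyne. On the left stands ethyl azide, `CC[N:4]=[N+:7]=[N-:3]`, an open chain of three nitrogen atoms. N4 carries the ethyl group, N7 in the middle carries a formal positive charge, and N3 at the outer end carries a formal negative charge and no substituent. Its partner is `[CH:2]#[C:5]Cc1ccoc1`, a furan with the methylene group attached at a ring carbon that is not bonded to the ring oxygen. The alkyne of this molecule is C2-C5, drawn as a triple bond, and C2 at its open end bears one hydrogen. On the right stands a single molecule, the triazole `CC[n:4]1[cH:2][c:5](Cc2ccoc2)[n:3][n:7]1`. Two new bonds appear on this side: N4-C2 forms, and N3-C5 forms. No bond breaks as drawn. The new five-membered ring runs through N4, N7, N3, C5 and C2, and it holds three adjacent nitrogen atoms and two adjacent carbon atoms. The formal charges of the azide are absent from the product as drawn. All energies are electronic energies in the gas phase; a reaction energy is the difference between the separate, relaxed molecules of the two sides; the geometries come from B3LYP-D3(BJ)/def2-SVP and stay the same at both levels. From B3LYP/def2-SVP to B3LYP-D3(BJ)/def2-SVP this step's reaction energy goes from -70.9 kcal/mol to -76.6 kcal/mol: the reaction energy shifts by -5.7 kcal/mol. Within the class, over 427 counted steps, the median shift is -6.7 kcal/mol and eight of ten fall between -8.2 kcal/mol and -5.3 kcal/mol; among those counted, this step lies inside that span. Given a further step of the class, take 6.7 kcal/mol off its reaction energy at B3LYP/def2-SVP to estimate the one at B3LYP-D3(BJ)/def2-SVP; 1.5 kcal/mol is the margin, that span's farthest reach from its median; it is the shift's spread that the margin measures: how near either level comes to the true value is another matter. For this step the rule yields -70.9 kcal/mol less 6.7 kcal/mol, that is -77.6 kcal/mol; the calculation at B3LYP-D3(BJ)/def2-SVP has -76.6 kcal/mol, 1.0 kcal/mol away, inside the margin.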